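Start with the structure as drawn, `C[C:4](=[O:5])[C:7](C)(C)[CH:6]=O`. C4 is a ketone carbon carrying a methyl group and the oxygen O5. Next to it sits C7, a carbon with no hydrogen: it holds two methyl groups, the ketone carbon C4 and the aldehyde carbon C6. C6 has its own hydrogen and its own oxygen. The two carbonyl groups are therefore both hung on the same carbon.

The product is `C[C:4]([O:5][CH:6]=O)=[C:7](C)C`. Here the formyl group has left carbon and sits on oxygen. Reading the two drawings side by side, C7-C6 breaks and C6-O5 forms. C4-O5 drops to a single bond, and C7-C4 rises to a double bond, which now carries three methyl groups and the formyloxy group. In whole the step reads `C[C:4](=[O:5])[C:7](C)(C)[CH:6]=O>>C[C:4]([O:5][CH:6]=O)=[C:7](C)C`.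

At the saddle point the reacting atoms C4, O5, C6 and C7 form a ring of four atoms. The formyl carbon is handed from C7 to O5 across that ring. The saddle point and the minima on both sides of it were optimised at B3LYP-D3(BJ)/def2-SVP in the gas phase; the other levels are single points on those same geometries.

What a bench chemist wants to ask is plain. How high is the climb for this formyl shift? What number does each of the three levels give for it? What does the dispersion term do to it? And where does the product end stand against the starting dicarbonyl compound?

A word on conventions comes before any energy: what follows is electronic energy at B3LYP-D3(BJ)/def2-SVP in the gas phase wherever nothing else is named, with each barrier counted from the minimum at the reactant end of the path.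

For the height of the climb, on the geometries optimised at B3LYP-D3(BJ)/def2-SVP, the saddle point's and those of the minima on both sides, the barrier in electronic energy above the minimum at the reactant end of the path in the gas phase comes to 51.8 kcal/mol at B3LYP-D3(BJ)/def2-SVP, 51.3 kcal/mol at B3LYP/def2-SVP and 52.0 kcal/mol at M06-2X/def2-TZVP.

Now the energy between the two ends of the path. The geometry's own level yields a reaction energy in electronic energy between the minima at the two ends of the path at B3LYP-D3(BJ)/def2-SVP in the gas phase that comes to 1.0 kcal/mol. Leaving the dispersion term out, the calculation has a reaction energy in electronic energy between the minima at the two ends of the path at B3LYP/def2-SVP//B3LYP-D3(BJ)/def2-SVP in the gas phase that comes to -0.8 kcal/mol. The third level returns a reaction energy in electronic energy between the minima at the two ends of the path at M06-2X/def2-TZVP//B3LYP-D3(BJ)/def2-SVP in the gas phase that comes to 0.6 kcal/mol.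

Then the shifts in the barrier. As for the dispersion term, at B3LYP-D3(BJ)/def2-SVP, in electronic energy, the D3(BJ) dispersion term moves the barrier, counted from the minimum at the reactant end of the path, by 0.4 kcal/mol, which counts as about the same. As for the third level, set against B3LYP-D3(BJ)/def2-SVP, M06-2X/def2-TZVP//B3LYP-D3(BJ)/def2-SVP moves the barrier, counted from the minimum at the reactant end of the path, by 0.3 kcal/mol, which counts as about the same, both in electronic energy in the gas phase.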